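`CO[C:5]1=[CH:8][CH:2]=[CH:6]C1.N#C[C:9]#[C:4]C#N`

What changes in this cycloaddition when the group on C5 of the cyclopentadiene ring is methoxy in place of methyl?

Start with what the drawings give you. The methoxy diene is `COC1=CC=CC1`, the methyl diene is `CC1=CC=CC1`, and each meets the alkyne `N#C[C:9]#[C:4]C#N`, whose C9 and C4 both carry a cyano group. Written out with atom labels, the methoxy member runs `CO[C:5]1=[CH:8][CH:2]=[CH:6]C1.N#C[C:9]#[C:4]C#N>>CO[C@:5]12C[C@H:6]([CH:2]=[CH:8]1)[C:4](C#N)=[C:9]2C#N`. The varied group sits directly on C5, an atom that gains a bond. C5-C9 and C6-C4 form in the same step, and the reacting atoms make a ring of six atoms at the transition state. Inside the diene, C8-C2 rises to a double bond, while C5-C8 and C2-C6 each drop to a single bond; in the alkyne, C9-C4 drops from a triple to a double bond.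

From these structures the forecaster reasoned that the two cyano groups would make the alkyne strongly electron-withdrawing. It reasoned that the barrier would depend on how readily the diene could push electron density into the alkyne. The forecaster expected a methoxy group on a diene carbon to be a much stronger donor than a methyl group. It argued that the oxygen lone pair would conjugate directly into the diene. The forecaster judged that losing that conjugation would be a small cost next to the electronic push. The forecaster concluded that the methoxy member would have the lower barrier, and it guessed a figure for the gap.

What follows is electronic energy at ωB97M-V/def2-TZVP on geometries from B3LYP-D3(BJ)/def2-SVP in the gas phase wherever nothing else is named, with each barrier counted from the separated molecules. The blind forecast that the methoxy member would have the lower barrier holds: the barrier in electronic energy above the separated molecules at ωB97M-V/def2-TZVP//B3LYP-D3(BJ)/def2-SVP in the gas phase for the methyl member, 8.3 kcal/mol, is higher than that for the methoxy member, 7.2 kcal/mol. As to the size of the gap, the blind forecast of 2.5 kcal/mol for the gap by which the methoxy member would lie below the other, both barriers taken in electronic energy above the separated molecules at ωB97M-V/def2-TZVP//B3LYP-D3(BJ)/def2-SVP in the gas phase, came out 1.4 kcal/mol too large, which counts as a hit.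

For the swap of methyl to methoxy on C5, the barrier in electronic energy above the separated molecules at ωB97M-V/def2-TZVP//B3LYP-D3(BJ)/def2-SVP in the gas phase of the methoxy member lies 1.1 kcal/mol below that of the methyl member. For comparison, the barrier in electronic energy above the separated molecules at B3LYP-D3(BJ)/def2-SVP in the gas phase for the methyl member, 4.4 kcal/mol, is higher than that for the methoxy member, 2.2 kcal/mol.

Now look at each transition state, one bond at a time. The group sits on C5, and the bond to ask about is C5-C9. C5-C9 at the transition state of the methyl member, 2.39 Å, is shorter than that bond at the transition state of the methoxy member, 2.60 Å. Then comes C6-C4, at the other end of the diene. C6-C4 at the transition state of the methoxy member, 2.02 Å, is shorter than that bond at the transition state of the methyl member, 2.17 Å. Now read the two bonds against each other: C6-C4 at the transition state of the methoxy member, 2.02 Å, is shorter than C5-C9, 2.60 Å, and C5-C9 at the transition state of the methyl member, 2.39 Å, is longer than C6-C4, 2.17 Å.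

Distances are one view, and bond orders are the other. The bond orders are of Wiberg's kind, in the IAO basis, at B3LYP-D3(BJ)/def2-SVP. At the transition state of the methoxy member, C5-C9 is less advanced than C6-C4. The mean share of their change in bond order that the two forming bonds have made at the transition state of the methyl member, 30%, and that at the transition state of the methoxy member, 30%, are about the same. How evenly do the two bonds change? The synchronicity at the transition state of the methoxy member, 0.52, is smaller than that at the transition state of the methyl member, 0.84. As for the place of each saddle point on the path, the transition state is early in both members.

Where does the step end? The reaction energy in electronic energy between the separate, relaxed molecules of the two sides at ωB97M-V/def2-TZVP//B3LYP-D3(BJ)/def2-SVP in the gas phase for the methoxy member, -41.7 kcal/mol, is higher than that for the methyl member, -45.6 kcal/mol.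

Does the C6-C4 distance at the transition state go along with the barrier here? In this pair the lower barrier in electronic energy above the separated molecules at ωB97M-V/def2-TZVP//B3LYP-D3(BJ)/def2-SVP in the gas phase goes with the shorter C6-C4 distance at the transition state.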